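Start with what sits on the atoms that react, and read it off this drawing: `C[Si](C)(C)[CH:5]=[N+:3]=[N-:8].FC(F)(F)[C:9]#[CH:4]>>C[Si](C)(C)[C@@H:5]1[N:3]=[N:8][C:9](C(F)(F)F)=[CH:4]1`. What does C5 carry? A trimethylsilyl group and one hydrogen, and it is double-bonded to N3. N3 bears the positive formal charge and N8, at the end of the chain, bears the negative one; neither nitrogen carries a substituent. Now the other molecule, `[CH:4]#[C:9]C(F)(F)F`. C9 carries the trifluoromethyl group, and C4 is the terminal alkyne carbon with its one hydrogen. So you have a silyl group on the carbon end of the diazo compound, a trifluoromethyl group on the inner alkyne carbon, and only a hydrogen on the outer one. The step drawn here, read from left to right, is a 1,3-dipolar cycloaddition of a diazo compound to an alkyne.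

Which atoms meet? Follow the labels into the product, `C[Si](C)(C)[C@@H:5]1[N:3]=[N:8][C:9](C(F)(F)F)=[CH:4]1`. The new bond C5-C4 forms, and the new bond N8-C9 forms. Those are the two bonds that form in this step. Walk round the product ring and you pass C5, N3, N8, C9 and C4, then come back to C5: a ring of five atoms. Does any bond break? As drawn, each atom keeps the neighbours it had and gains the new ones. C5-N3 drops to a single bond. C4-C9 goes from a triple bond to a double bond. N3-N8 is drawn as a double bond on both sides, and the formal charges on N3 and N8 are gone from the product.

Where have the groups ended up? The trimethylsilyl group is still on C5, which now has four different neighbours: silicon, hydrogen, N3 and C4. The trifluoromethyl group is still on C9, which is bonded to N8 and C4. C4 keeps its hydrogen and stands in the ring between the two substituted carbons. At the saddle point, the reacting atoms form a ring of five atoms. How far have the two new bonds come at that point, and where does this step stand among others of its class?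

Energies are electronic, at B3LYP-D3(BJ)/def2-SVP in the gas phase, counted from the complex of the two partners; how far a bond has come means the share made of its change in Wiberg bond order between the path's two ends. The step has a barrier of 13.6 kcal/mol and a reaction energy of -56.2 kcal/mol. The saddle point has C5-C4 at 2.22 Å (bond order 0.33) and N8-C9 at 2.33 Å (bond order 0.23). There the two forming bonds have come 24% of their way on the mean; in its class, 233 steps computed alike, the median is 27% and eight of ten lie between 23% and 30%: this step lies at the lower edge of that span, within a point of its end. These steps split at their median reaction energy, -44.0 kcal/mol: the more downhill half has its saddle points at a median of 25%, the other half at 28%: in this class the bonds have come less far at the saddle points of the more downhill steps; this step is of the more downhill half. Its class beside two others computed alike, in the order of their median reaction energies; each gives that median and the median of how far the bonds have come at the saddle points: this step's own class, 233 steps: -44.0 kcal/mol, 27%; 251 steps of the kind a [2+2] cycloaddition of two ketenes to a 4-alkylidene beta-lactone (the diketene type): -30.8 kcal/mol, 33%; 508 steps of the kind a [1,5]-sigmatropic hydrogen shift: -3.4 kcal/mol, 49%. On a next step of this step's class allow for 4 points to either side of the class's median: eight of ten or more of its steps lie within that; less far the more downhill that next step is.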